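What happens in this step, and how far does its barrier depend on the kind of calculation behind it?

Start with the groups that sit on and next to the reacting atoms, in the reaction as drawn: `C/[N:8]=[N+:4](\C)[N-:2]C(=O)C(F)(F)F.N#C[C:9]#[C:1]C#N>>C[N:8]1[N:4](C)[N:2](C(=O)C(F)(F)F)[C:1](C#N)=[C:9]1C#N`. As drawn, from left to right, this step is a 1,3-dipolar cycloaddition of an azimine to an alkyne.

The azimine is a chain of three nitrogen atoms: N8, N4 and N2. N8 carries a methyl group and is joined by a double bond to N4. N4, the middle atom of the chain, carries the second methyl group and a formal positive charge. N2, at the other end of the chain, carries a formal negative charge and a trifluoroacetyl group. The carbonyl carbon of that group is bonded directly to N2, and this carbon in turn bears the trifluoromethyl group. The two ends of the chain are therefore different as drawn: a methyl group on one, a trifluoroacetyl group on the other.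

In the alkyne, C9 and C1 are joined by a triple bond. Each of them carries one cyano group, bonded through the cyano carbon, and neither bears a hydrogen atom.

Now the changes. Two bonds form, N8-C9 and N2-C1, each running from one end of the nitrogen chain to one alkyne carbon. N8-N4 drops to a single bond, and C9-C1 drops to a double bond.

The product holds a new five-membered ring of three nitrogen atoms and two carbon atoms. The formal charges on N4 and N2 are gone, and the two cyano groups now sit on the carbons of the new ring double bond.

Barriers from the separated molecules, in electronic energy, in the gas phase, on geometries optimised at B3LYP-D3(BJ)/def2-SVP. This step's barrier is 12.8 kcal/mol at B3LYP/def2-SVP and 3.0 kcal/mol at B3LYP-D3(BJ)/def2-SVP: it moves by -9.8 kcal/mol. Its class, 255 steps computed alike, has a median of -8.8 kcal/mol for that change, with eight of ten from -10.2 kcal/mol to -7.4 kcal/mol: this step lies inside that span. A next step of this class computed alike: its barrier at B3LYP/def2-SVP plus the class's median, give or take 1.4 kcal/mol, is what to expect at B3LYP-D3(BJ)/def2-SVP: it held in eight of ten or more of these steps. For this step too the sum came within the allowance: 4.0 kcal/mol, 1.0 kcal/mol from its barrier at B3LYP-D3(BJ)/def2-SVP.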